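In `[CH:7]#[N+:2][CH2-:6].C=CC(=O)[CH:8]=[CH2:3]>>C=CC(=O)[C@H:8]1[CH:7]=[N:2][CH2:6][CH2:3]1`, the bonds to be made are C7-C8 and C6-C3, and no bond breaks outright. C8-C3 drops to a single bond. On the left stand `[CH:7]#[N+:2][CH2-:6]` and `C=CC(=O)[CH:8]=[CH2:3]`, on the right `C=CC(=O)[C@H:8]1[CH:7]=[N:2][CH2:6][CH2:3]1`. As drawn, from left to right, this step is a 1,3-dipolar cycloaddition of a nitrile ylide to an alkene.

I read the drawing the way I read any pair of reagents, atom by atom. The ylide is a chain of three heavy atoms: C7, N2, C6. C7 is the terminal carbon, triple-bonded to N2, and it carries one hydrogen. N2 carries the formal plus charge and has no hydrogen. C6 carries the formal minus charge and two hydrogens. This partner has no substituent at all: hydrogen is all that sits on its two carbon ends.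

The alkene partner is divinyl ketone, a carbonyl carbon with a vinyl group on each side. The step uses one of those vinyl groups. C3 is its terminal methylene carbon, with two hydrogens. C8 is its inner carbon, with one hydrogen, and it is bonded directly to the carbonyl carbon. Apart from the reacting atoms themselves, C8 alone bears a group other than hydrogen: the carbonyl group, with the second vinyl group on its other side. That carbonyl group and that second vinyl group come through the step unchanged as drawn.

The pairing is plain from the labels. C7, the end with one hydrogen, joins C8, the carbon beside the carbonyl group. C6, the methylene end of the ylide, joins C3, the methylene end of the vinyl group.

The product has a five-membered ring. Going round it, the atoms are C8, C7, N2, C6, C3 and back to C8. C7 keeps its hydrogen and is now an imine carbon, double-bonded to nitrogen. C6 and C3 are neighbouring methylene carbons of the ring. C8 is a stereocentre as drawn, holding its hydrogen and the side chain with the carbonyl and vinyl groups. The formal charges of the ylide are gone from the product as drawn. In the transition state found for this step, the carbonyl group lies s-cis to the reacting C8-C3 double bond.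

How far a bond has come means the share that it has made of its change in Wiberg bond order between the path's two ends; energies are electronic, at B3LYP-D3(BJ)/def2-SVP, in the gas phase, counted from the complex of the two partners. 4.5 kcal/mol is the barrier, -62.0 kcal/mol the reaction energy. At the saddle point C7-C8 measures 2.55 Å (bond order 0.16) and C6-C3 measures 2.36 Å (bond order 0.28). There the two forming bonds have come 21% of their way on the mean; in its class, 166 steps computed alike, the median is 23% and eight of ten lie between 17% and 27%: this step lies inside that span. These steps split at their median reaction energy, -61.9 kcal/mol: the more downhill half has its saddle points at a median of 22%, the other half at 24%: in this class the bonds have come less far at the saddle points of the more downhill steps; this step is of the more downhill half. Over 87 classes computed alike the classes' saddle points lie at a median of 27% in the most downhill third of the classes, by their median reaction energies (-107.9 kcal/mol to -31.5 kcal/mol), of 39% in the middle third and of 51% in the third at the uphill end (-9.5 kcal/mol to +39.7 kcal/mol); this step's class, at -61.9 kcal/mol, stands in the first third; for related steps textbooks know this direction, the more downhill the earlier the saddle point, as the Hammond postulate. Within 6 points of the median of this step's class: there lie eight of ten or more of its steps, and so much a next step of the class has to allow for; less far the more downhill that next step is. For steps of this kind the more reliable ωB97M-V/def2-TZVP puts the reaction energy about 8 kcal/mol lower than B3LYP-D3(BJ)/def2-SVP does, which would make it about -70 kcal/mol for this step. At ωB97M-V/def2-TZVP the median reaction energy for this step's class would be about -70 kcal/mol in place of -61.9 kcal/mol.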